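I have two bonds to watch in `c1cc([C:9]2=[CH:8]CCC[C@H:7]2[N:4]=[N+:2]=[N-:3])co1>>c1cc([C:9]2=[CH:7]CCC[C@@H:8]2[N:3]=[N+:2]=[N-:4])co1`. N3-C8 forms. N4-C7 breaks. C7-C9 rises to a double bond, and C9-C8 drops to a single bond. The three nitrogens stay in one chain, N4 to N2 to N3, with N2 at its centre. The drawn molecule has a six-membered carbon ring, and that ring bears a five-membered ring with one oxygen. The step drawn here, read from left to right, is a [3,3]-sigmatropic shift of an allylic azide (Winstein rearrangement). The two sides of this step are mirror images of one molecule, which a drawing without stereo marks does not show: the step is degenerate.

That gives me the step, and now I put my questions. How high is the saddle point between the two ends? Which number do I call the barrier, when the kind of energy and the starting point are both open? Where does the step lead? I take them in that order.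

I need one energy to stand on. What follows is electronic energy at ωB97M-V/def2-TZVP on geometries from B3LYP-D3(BJ)/def2-SVP in the gas phase wherever nothing else is named, with each barrier counted from the reactant at its lowest located minimum. My reference for the saddle point is a barrier of 27.5 kcal/mol in electronic energy above the reactant at its lowest located minimum at ωB97M-V/def2-TZVP//B3LYP-D3(BJ)/def2-SVP in the gas phase.

Now I go through the kinds of energy, one at a time. At my first stop, the step has a barrier of 26.1 kcal/mol in electronic energy with zero-point energy above the reactant at its lowest located minimum at ωB97M-V/def2-TZVP//B3LYP-D3(BJ)/def2-SVP in the gas phase. Going from electronic energy to electronic energy with zero-point energy at B3LYP-D3(BJ)/def2-SVP in the gas phase lowers the barrier, counted from the reactant at its lowest located minimum, by 1.4 kcal/mol.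

Enthalpy is my next stop. Here I write down a barrier of 25.9 kcal/mol in enthalpy above the reactant at its lowest located minimum at ωB97M-V/def2-TZVP//B3LYP-D3(BJ)/def2-SVP in the gas phase. Going from electronic energy to enthalpy at B3LYP-D3(BJ)/def2-SVP in the gas phase lowers the barrier, counted from the reactant at its lowest located minimum, by 1.6 kcal/mol.

Then free energy. Its activation term is the difference between the transition state and the reactant, with the thermal terms included, and it is the quantity that enters the rate constant. I start with the harmonic treatment, and the step has a barrier of 27.1 kcal/mol in free energy (harmonic, 1 atm) above the reactant at its lowest located minimum at ωB97M-V/def2-TZVP//B3LYP-D3(BJ)/def2-SVP in the gas phase. Going from electronic energy to free energy (harmonic, 1 atm) at B3LYP-D3(BJ)/def2-SVP in the gas phase moves the barrier, counted from the reactant at its lowest located minimum, by 0.4 kcal/mol, which counts as about the same.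

The low modes are the next choice. Treated after Grimme, they leave me with a barrier of 26.7 kcal/mol in free energy (low modes after Grimme, 1 atm) above the reactant at its lowest located minimum at ωB97M-V/def2-TZVP//B3LYP-D3(BJ)/def2-SVP in the gas phase. Going from electronic energy to free energy (low modes after Grimme, 1 atm) at B3LYP-D3(BJ)/def2-SVP in the gas phase moves the barrier, counted from the reactant at its lowest located minimum, by 0.8 kcal/mol, which counts as about the same.

The standard state is my final switch. In the harmonic treatment I now have a barrier of 27.1 kcal/mol in free energy (harmonic, 1 M) above the reactant at its lowest located minimum at ωB97M-V/def2-TZVP//B3LYP-D3(BJ)/def2-SVP in the gas phase. With the low modes after Grimme, I have a barrier of 26.7 kcal/mol in free energy (low modes after Grimme, 1 M) above the reactant at its lowest located minimum at ωB97M-V/def2-TZVP//B3LYP-D3(BJ)/def2-SVP in the gas phase.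

Now the starting point of the count. The path has a minimum at its reactant end, a starting point of its own. Counted from it, the step has a barrier of 26.4 kcal/mol in electronic energy above the minimum at the reactant end of the path at ωB97M-V/def2-TZVP//B3LYP-D3(BJ)/def2-SVP in the gas phase.

That leaves the last question, where the step leads. The step shows a -1.1 kcal/mol reaction energy in electronic energy between the minima at the two ends of the path at ωB97M-V/def2-TZVP//B3LYP-D3(BJ)/def2-SVP in the gas phase. The path shows a -1.7 kcal/mol reaction energy in electronic energy between the minima at the two ends of the path at B3LYP-D3(BJ)/def2-SVP in the gas phase.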